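Student: I have these two molecules in front of me. How do I work out what happens to their bonds, and where the transition state lies?

Tutor: Start with the bonds that have to be made in `C[N+:7](=[CH2:3])[N-:1]C(=O)C(F)(F)F.CC(C)[C:8]#[CH:5]>>CC(C)[C:8]1=[CH:5][N:1](C(=O)C(F)(F)F)[N:7](C)[CH2:3]1`: C3-C8 and N1-C5 form. Two bonds form, and no atom leaves either partner. In return, C3-N7 drops to a single bond, and C8-C5, triple in the alkyne, drops to a double bond.

Now read each partner in turn. In `C[N+:7](=[CH2:3])[N-:1]C(=O)C(F)(F)F`, N7 carries a methyl group and the formal positive charge, and it is double-bonded to the methylene end, C3. N7 is also joined to N1, which carries the formal negative charge and the trifluoroacetyl group. So C3, N7 and N1 make a chain, with a new bond to be made at each of its two ends. In `CC(C)[C:8]#[CH:5]`, C5 is the terminal carbon with its hydrogen, and C8 carries the isopropyl group. C3 meets C8, and N1 meets C5. The product `CC(C)[C:8]1=[CH:5][N:1](C(=O)C(F)(F)F)[N:7](C)[CH2:3]1` holds a five-membered ring. Both formal charges are gone from it, N7 keeps its methyl group, and N1 keeps its trifluoroacetyl group.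

As drawn, from left to right, this step is a 1,3-dipolar cycloaddition of an azomethine imine to an alkyne.

Before any numbers, fix what they mean. Unless something else is named, barriers are counted from the complex of the two partners and given in electronic energy, in the gas phase, at B3LYP-D3(BJ)/def2-SVP. Also, by bond order is meant the Wiberg bond order in the IAO basis.

Now take the open matters one at a time. Where does the transition state lie? The transition state comes at 37% of the stretch of the path in which the bonds change. And what do C3-C8 and N1-C5 look like there? The point at 37% of the stretch of the path in which the bonds change has an electronic energy at B3LYP-D3(BJ)/def2-SVP in the gas phase of 10.6 kcal/mol above the complex of the two partners, with 2.19 Å for C3-C8 (bond order 0.32), 2.32 Å for N1-C5 (0.24).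

How high is the barrier? The calculation gives a 10.6 kcal/mol barrier at B3LYP-D3(BJ)/def2-SVP in the gas phase, in electronic energy, above the complex of the two partners. Beside it stands a 14.2 kcal/mol barrier at ωB97M-V/def2-TZVP//B3LYP-D3(BJ)/def2-SVP in the gas phase, in electronic energy, above the complex of the two partners.

How far have the two forming bonds come at that transition state? At the transition state the two forming bonds stand, on average, at 27% of their change in bond order; under 40% counts as early and over 60% as late, so it is early; the per cent of the stretch measures something else, the place on the way. The path has a single stage.

Now look at C3-C8 and N1-C5 again. The point at 99% of the stretch of the path in which the bonds change has an electronic energy at B3LYP-D3(BJ)/def2-SVP in the gas phase of 36.0 kcal/mol below the complex of the two partners, with 1.53 Å for C3-C8 (bond order 0.98), 1.54 Å for N1-C5 (0.97). From the point at 99% of that stretch the energy has 21.4 kcal/mol yet to fall to the minimum at the product end of the path. In the calculation the step has a -57.4 kcal/mol reaction energy at B3LYP-D3(BJ)/def2-SVP in the gas phase, in electronic energy, between the minima at the two ends of the path.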